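I read the labels in `[CH2:6]=[CH:5]COc1c(ccc(-c2ccccc2)[c:8]1)Cn1cncc1CNc1ccc(Cl)c(c1)-c1ccccc1>>c12OC[CH:5][CH2:6][c:8]1c(ccc2Cn1cncc1CNc1ccc(Cl)c(-c2ccccc2)c1)-c1ccccc1`. One bond has to form: C6-C8. C6-C5, double in the reactant, turns into a single bond. As drawn, no bond breaks. The change drawn is an attack of an aryl radical on an allyl group that closes a six-membered ring.

Now the neighbours of the reacting atoms. C8 is a ring carbon with no hydrogen, and it carries the unpaired electron. On one side of C8 stands the carbon bearing the phenyl group. On the other side stands the carbon bearing the oxygen of the allyl group. From that oxygen a methylene group links to C5, and C6 is the terminal methylene. So the chain that carries C6 is tied to the ring right beside C8. In the product, C5 carries the unpaired electron. The imidazole ring and the chlorinated biphenyl part show no drawn change.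

I have three questions. How far apart are C6 and C8 in the transition structure? How much has C6-C5 stretched there? How high is the barrier, and where does the step finish?

I take the double bond as my reference: a C6-C5 distance of 1.32 Å at the path's reactant end. For the saddle point I now have C6-C8 of length 2.31 Å at the saddle point and a C6-C5 distance of 1.34 Å at the saddle. I set beside these a C6-C8 distance of 1.52 Å at the product end and a C6-C5 distance of 1.48 Å at the path's product end.

Now the energy. For this part, energies are gas-phase electronic energy, counted from the minimum at the start of the path. The source of both geometries and energies is a neural network potential named OrbMol v2. The climb comes with a barrier of 6.4 kcal/mol. I close the last question with a -39.9 kcal/mol reaction energy, between the path's two minima. One initial conformer stands behind the barrier. The potential approximates ωB97M-V in def2-TZVPD.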